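`c1ccc([C:6]#[N+:5][CH2-:4])cc1.Fc1ccc([C:1]#[CH:2])cc1`

Notes for later, on one step. At the reactant end of the path there are two separate molecules, and neither C6-C2 nor C4-C1 exists. The reaction as drawn: `c1ccc([C:6]#[N+:5][CH2-:4])cc1.Fc1ccc([C:1]#[CH:2])cc1>>Fc1ccc([C:1]2=[CH:2][C:6](c3ccccc3)=[N:5][CH2:4]2)cc1`. As drawn, from left to right, this step is a 1,3-dipolar cycloaddition of a nitrile ylide to an alkyne.

Take the ylide: `c1ccc([C:6]#[N+:5][CH2-:4])cc1`. Its chain of three heavy atoms runs C4, N5, C6. C4 is a methylene end with a formal negative charge, N5 carries the formal positive charge, and C6 bears an unsubstituted phenyl ring. Then the alkyne: `Fc1ccc([C:1]#[CH:2])cc1`. C1 bears a phenyl ring with fluorine para to the alkyne, C2 is the terminal carbon and holds a hydrogen, and the two are joined by a triple bond.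

Now the other end: `Fc1ccc([C:1]2=[CH:2][C:6](c3ccccc3)=[N:5][CH2:4]2)cc1`. The product holds a five-membered ring. Going round it, the atoms are C1, C2, C6, N5 and C4. Two bonds form, C6-C2 and C4-C1, and none is drawn as breaking. No atom is lost: the two molecules become one. C1, with the fluorinated ring, ends up bonded to C4, and C2, with its hydrogen, ends up bonded to C6. C2-C1 is a double bond in the ring as drawn, and C6-N5 also drops from a triple to a double bond. C4-N5 is drawn as a single bond on both sides. The formal charges are gone from the product.

Conventions for these notes: barriers are counted from the complex of the two partners; unless something else is named they are given in electronic energy, in the gas phase, at B3LYP-D3(BJ)/def2-SVP. Also, by bond order is meant the Wiberg bond order in the IAO basis, by charge the IAO charge. Along the path the bonds change in one stage.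

Where along the path does the transition state lie? The transition state comes at 31% of the stretch of the path in which the bonds change. The atoms to look at there are C6 and C2, and C4 and C1. 31% into the stretch of the path in which the bonds change, the electronic energy at B3LYP-D3(BJ)/def2-SVP in the gas phase stands at 11.7 kcal/mol above the complex of the two partners; C6-C2 is 2.34 Å long (bond order 0.24), C4-C1 is 2.64 Å long (0.16).

How high is that transition state? The calculation gives a barrier of 11.7 kcal/mol in electronic energy above the complex of the two partners at B3LYP-D3(BJ)/def2-SVP in the gas phase. Beside it stands a barrier of 14.1 kcal/mol in electronic energy above the complex of the two partners at ωB97M-V/def2-TZVP//B3LYP-D3(BJ)/def2-SVP in the gas phase.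

How far have the bond changes come at that point? Judged by how far the bond changes have come at the transition state, 19% on average (under 40% early, over 60% late), the transition state is early; the per cent of the stretch says where it lies on the way, which is another measure.

The atoms to look at next are the same two pairs, C6 with C2 and C4 with C1. 73% into the stretch of the path in which the bonds change, the electronic energy at B3LYP-D3(BJ)/def2-SVP in the gas phase stands at 22.1 kcal/mol below the complex of the two partners; C6-C2 is 1.86 Å long (bond order 0.83), C4-C1 is 1.98 Å long (0.73). The point at 73% of that stretch is not the path's end: its energy stands 65.4 kcal/mol above the minimum at the product end of the path. The step as a whole has a -87.5 kcal/mol reaction energy in electronic energy between the minima at the two ends of the path at B3LYP-D3(BJ)/def2-SVP in the gas phase.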